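`O=c1o[cH:5][c:8](-c2ccccc2)[cH:6][cH:9]1.[CH:1]#[CH:2]>>O=C1O[C@H:5]2[C:8](c3ccccc3)=[CH:6][C@@H:9]1[CH:1]=[CH:2]2`

`O=c1o[cH:5][c:8](C(F)(F)F)[cH:6][cH:9]1.[CH:1]#[CH:2]>>O=C1O[C@@H:5]2[C:8](C(F)(F)F)=[CH:6][C@H:9]1[CH:1]=[CH:2]2`

Read from left to right, both reactions drawn here are of one class: each is a Diels-Alder reaction of a 2-pyrone with an alkyne.

One change between the two structures: the phenyl member has a phenyl group on C8 of the pyrone ring, and the trifluoromethyl member has a trifluoromethyl group on that atom. Everything else in the two drawings matches, stereo labels aside. Each pyrone is a six-membered ring holding one ring oxygen and a carbonyl carbon; its other four ring atoms run C5, C8, C6, C9. C5 is bonded to the ring oxygen, C9 to the carbonyl carbon. The partner in both members is the alkyne, two carbons C1 and C2 with one hydrogen each.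

Bonds, same for both members: two bonds form, C9-C1 and C5-C2, and none breaks as drawn. Writing the pyrone with double bonds at C8-C5 and C9-C6, each of those drops to a single bond. C6-C8 rises to a double bond. C1-C2 goes from triple to double.

Where the group sits: C8 forms no new bond itself. It stands right next to C5, which takes the new bond to C2, and it is two bonds away from C9.

Products: each is a bridged bicyclic lactone. A new six-membered carbon ring runs C5, C8, C6, C9, C1, C2, with double bonds at C6-C8 and C1-C2. The carbonyl carbon and the ring oxygen bridge C9 and C5, and the group stays on C8.

The barriers are given in electronic energy, in the gas phase; two barriers that lie 1.0 kcal/mol or less apart count as too close to call; the zero of both barriers is the separated molecules; no structure is optimised anew for either level: the geometries are those of B3LYP-D3(BJ)/def2-SVP.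

The phenyl member comes to a barrier of 17.6 kcal/mol at B3LYP-D3(BJ)/def2-SVP, the trifluoromethyl member to one of 18.4 kcal/mol, a gap of 0.8 kcal/mol: too close to call.

For the phenyl member the barrier at ωB97M-V/def2-TZVP is 21.4 kcal/mol, for the trifluoromethyl member it is 22.6 kcal/mol; between the two lies a gap of 1.2 kcal/mol, the phenyl member being the lower.

The barriers move by +3.8 kcal/mol for the phenyl member and by +4.2 kcal/mol for the trifluoromethyl member between B3LYP-D3(BJ)/def2-SVP and ωB97M-V/def2-TZVP; the gap between the two, counted as the trifluoromethyl member's barrier less the phenyl member's, changes from +0.8 kcal/mol to +1.2 kcal/mol, by 0.4 kcal/mol.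

With 533 pairs of 315 reactions of this class counted, a single barrier moves by a median of 4.6 kcal/mol, the gap of a pair by a median of 0.6 kcal/mol, signs left aside; eight of ten gaps stay within 1.4 kcal/mol; 344 of the pairs have a gap that is called at B3LYP-D3(BJ)/def2-SVP: at ωB97M-V/def2-TZVP the order is kept in 251 of these, turned round in 14 and too close to call in 79; this pair is one of those counted.

For a further pair of this class, the gap at ωB97M-V/def2-TZVP is usually found within 1.4 kcal/mol of the gap at B3LYP-D3(BJ)/def2-SVP; a single barrier is another matter: its median move, 4.6 kcal/mol, is at least twice the gap's, 0.6 kcal/mol; none of these numbers says how accurate either level is.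

For this pair the gap's move is 0.4 kcal/mol: within the 1.4 kcal/mol that covers eight cases of ten; and an order that cannot be called at B3LYP-D3(BJ)/def2-SVP is called at ωB97M-V/def2-TZVP: the lower barrier is the phenyl member's.

How often such an estimate holds was counted on some computed cases of the class; for further cases it may hold less often.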